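Look at the frontier orbitals of the two molecules in front of you, and let us begin there. Partner A is `[CH2:4]=[CH:1]/[CH:5]=[CH:8]/Br`, which bears C1, C4, C5 and C8, and partner B is `C[C:2](C)=[CH:6]C(=O)C(F)(F)F`, which bears C2 and C6. For partner A the calculation places the HOMO of partner A at -6.5 eV at B3LYP-D3(BJ)/def2-SVP and the LUMO of partner A at -1.3 eV at B3LYP-D3(BJ)/def2-SVP. Partner B has the HOMO of partner B at -7.5 eV at B3LYP-D3(BJ)/def2-SVP and the LUMO of partner B at -2.3 eV at B3LYP-D3(BJ)/def2-SVP. Which pairing of a filled with an empty orbital lies closer? Here, the gap from the HOMO of partner B to the LUMO of partner A at B3LYP-D3(BJ)/def2-SVP, 6.2 eV, is larger than the gap from the HOMO of partner A to the LUMO of partner B at B3LYP-D3(BJ)/def2-SVP, 4.2 eV.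

Now write out the whole step as drawn: `Br/[CH:8]=[CH:5]/[CH:1]=[CH2:4].C[C:2](C)=[CH:6]C(=O)C(F)(F)F>>C[C:2]1(C)[CH2:4][CH:1]=[CH:5][C@@H:8](Br)[C@@H:6]1C(=O)C(F)(F)F`. As drawn, from left to right, this step is a Diels-Alder reaction.

What has to change? Follow the labels. C4 is the methylene end of partner A, and it meets C2, the carbon that bears the two methyl groups. C8 bears the bromine, and it meets C6, the carbon that bears the trifluoroacetyl group. So two bonds form, C4-C2 and C8-C6, and a six-membered ring closes. C1-C5 rises to a double bond, while C4-C1, C5-C8 and C2-C6 each drop to a single bond. That leaves you with three open questions. Do the two new bonds grow at the same pace? Which partner gives electrons? And what does the step cost?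

Go to the saddle point, an exo transition state in which the reacting atoms form a ring of six atoms. It has a single imaginary frequency of 503i cm-1. How long are the forming bonds there? The optimised structure has C4-C2 at 1.98 Å and C8-C6 at 2.68 Å at the transition state. Set beside these a C4-C2 distance of 1.54 Å at the product end of the path and a C8-C6 distance of 1.54 Å.

How far has each bond come? Here, by bond order is meant the Wiberg bond order in the IAO basis, by charge the IAO charge, at B3LYP-D3(BJ)/def2-SVP. You find a bond order of 0.51 for C4-C2 at the transition state and a bond order of 0.20 for C8-C6. C4-C2 stands at 52% of its change in bond order, and C8-C6 stands at 20% of its change in bond order. Along the path C8-C6 lags behind C4-C2. The two forming bonds show a synchronicity of 0.56 at the transition state.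

And the bonds already present in the drawing? In partner A the calculation has a bond order of 1.37 for C1-C5 at the transition state, a bond order of 1.38 for C4-C1 and a bond order of 1.54 for C5-C8. Partner B contributes a bond order of 1.29 for C2-C6.

Where does this structure lie between the two ends? On average the two forming bonds stand at 36% of their change in bond order, and the transition state is early. Is there an intermediate to look for? The path has a single stage.

Which way do the electrons go? Partner A has given up 0.16 e of charge at the transition state, and partner B has taken up 0.16 e of charge at the transition state.

How high is the climb, then? Energies are given in electronic energy at ωB97M-V/def2-TZVP//B3LYP-D3(BJ)/def2-SVP in the gas phase and a barrier is counted from the separated molecules, unless something else is named. The climb comes out as a 21.5 kcal/mol barrier in electronic energy above the separated molecules at ωB97M-V/def2-TZVP//B3LYP-D3(BJ)/def2-SVP in the gas phase. And where does the step end? The calculation closes it with a reaction energy of -42.4 kcal/mol in electronic energy between the separate, relaxed molecules of the two sides at ωB97M-V/def2-TZVP//B3LYP-D3(BJ)/def2-SVP in the gas phase.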